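`Clc1ccc[c:2]([B:8]2OCCO2)c1.C[C:5](=[O:7])[OH:4]`

I start with the ring of six atoms at the transition state: C2, B8, O7, C5, O4 and H4. I write the step down as drawn: `Clc1ccc[c:2]([B:8]2OCCO2)c1.C[C:5](=[O:7])[OH:4]>>Clc1ccc[cH:2]c1.C[C:5]([O:7][B:8]1OCCO1)=[O:4]`. As drawn, from left to right, this step is a protonolysis of a carbon-boron bond by a carboxylic acid through a six-membered ring. Now I read the bonds. B8-C2 breaks. H4-O4 breaks. B8-O7 forms. C2-H4 forms. C5-O7 drops to a single bond, and O4-C5 rises to a double bond. On the ring carbon C2, boron gives way to hydrogen. The boron keeps its own five-membered ring of boron, two oxygens and two carbons. The chlorine stands on a carbon that carries no label.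

That settles the atoms. It leaves the energy open. How high is this saddle point? From which starting point do I count? What happens to the number at another level of theory? I need a convention before I quote anything. Energies are given in electronic energy at ωB97M-V/def2-TZVP//B3LYP-D3(BJ)/def2-SVP in the gas phase, unless something else is named, and a barrier is counted from the separated molecules. For the saddle point, the calculation gives a 22.2 kcal/mol barrier in electronic energy above the separated molecules at ωB97M-V/def2-TZVP//B3LYP-D3(BJ)/def2-SVP in the gas phase.

Now the starting point. The two partners also form a complex, and I can count from that minimum instead. The same saddle point then carries a 29.7 kcal/mol barrier in electronic energy above the complex of the two partners at ωB97M-V/def2-TZVP//B3LYP-D3(BJ)/def2-SVP in the gas phase. I check the gap between the two zeros at the level of the geometries. Counted from the complex of the two partners the barrier in electronic energy at B3LYP-D3(BJ)/def2-SVP in the gas phase is 10.7 kcal/mol higher than counted from the separated molecules. One caution: in a basis of this size each partner borrows the other's basis functions once the two are close, which lowers the complex and the transition state by a few kcal/mol against the separated molecules (basis-set superposition).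

I turn to the level of theory. The structures stay fixed, and I change only the method for the energy. With the saddle point and the minima on both sides kept as optimised at B3LYP-D3(BJ)/def2-SVP, the barrier in electronic energy above the separated molecules in the gas phase comes to 16.3 kcal/mol at B3LYP-D3(BJ)/def2-SVP, 25.4 kcal/mol at B3LYP/6-31G(d), 13.5 kcal/mol at PBE0-D3(BJ)/def2-SVP, 18.4 kcal/mol at ωB97X-D/def2-SVP and 22.2 kcal/mol at ωB97M-V/def2-TZVP. I take the shifts one at a time. Set against B3LYP-D3(BJ)/def2-SVP, B3LYP/6-31G(d)//B3LYP-D3(BJ)/def2-SVP raises the barrier, counted from the separated molecules, by 9.1 kcal/mol, both in electronic energy in the gas phase. Next, set against B3LYP-D3(BJ)/def2-SVP, PBE0-D3(BJ)/def2-SVP//B3LYP-D3(BJ)/def2-SVP lowers the barrier, counted from the separated molecules, by 2.8 kcal/mol, both in electronic energy in the gas phase. And set against B3LYP-D3(BJ)/def2-SVP, ωB97X-D/def2-SVP//B3LYP-D3(BJ)/def2-SVP raises the barrier, counted from the separated molecules, by 2.1 kcal/mol, both in electronic energy in the gas phase.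

The continuum models come last, four of them. Going from the gas phase to a conductor-like polarizable continuum model of acetonitrile at B3LYP-D3(BJ)/def2-SVP, in electronic energy, raises the barrier, counted from the separated molecules, by 2.0 kcal/mol. With the second model of that solvent, going from the gas phase to the SMD (solvation model based on density) continuum model of acetonitrile at B3LYP-D3(BJ)/def2-SVP, in electronic energy, raises the barrier, counted from the separated molecules, by 1.7 kcal/mol. I move on to the other solvent. Going from the gas phase to a conductor-like polarizable continuum model of toluene at B3LYP-D3(BJ)/def2-SVP, in electronic energy, raises the barrier, counted from the separated molecules, by 1.1 kcal/mol. Its second model completes the set: going from the gas phase to the SMD (solvation model based on density) continuum model of toluene at B3LYP-D3(BJ)/def2-SVP, in electronic energy, raises the barrier, counted from the separated molecules, by 1.2 kcal/mol.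

Where does the step lead? It leaves `Clc1ccccc1` and `CC(=O)OB1OCCO1`. The path has a reaction energy of -15.8 kcal/mol in electronic energy between the minima at the two ends of the path at B3LYP-D3(BJ)/def2-SVP in the gas phase. It also has a reaction energy of -14.8 kcal/mol in electronic energy between the minima at the two ends of the path at ωB97M-V/def2-TZVP//B3LYP-D3(BJ)/def2-SVP in the gas phase.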